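`CCO[C:3]1=[CH:5][CH:4]=[CH:7][C@@H:6]1[Si:8](C)(C)C`

The bonds to make and break are the two at silicon, Si8-C7 and Si8-C6, in the reaction as drawn: `CCO[C:3]1=[CH:5][CH:4]=[CH:7][C@@H:6]1[Si:8](C)(C)C>>CCO[C:3]1=[CH:6][C@@H:7]([Si:8](C)(C)C)[CH:4]=[CH:5]1`. As drawn, from left to right, this step is a [1,5]-sigmatropic shift of a silyl group around a cyclopentadiene ring. The reactant is a five-membered carbon ring with an ethoxy group on C3 and a trimethylsilyl group on C6. C6 is the one saturated ring carbon: it carries one hydrogen and Si8, and it is bonded to C3 and to C7. The ring's two double bonds are C5-C3 and C7-C4, and C4-C5 is the single bond joining them. Silicon also carries three methyl groups, and these stay on it throughout. C3 bears no hydrogen; C4, C5, C6 and C7 bear one each, and each keeps it. The ethoxy group stays on C3. C6 is also a stereocentre, drawn with a defined configuration. The silyl group leaves C6 for the neighbouring ring carbon C7: Si8-C6 breaks and Si8-C7 forms. In the same step, C6-C3 rises to a double bond and C4-C5 rises to a double bond, while C7-C4 drops to a single bond and C5-C3 drops to a single bond. The ring stays five-membered and the carbon skeleton keeps all its atoms in the same order. In the product, C7 is the saturated ring carbon and a stereocentre, bearing one hydrogen and Si8, and C6 stands between it and the ethoxy-bearing C3. Counted from the reactant at its lowest located minimum: electronic energies, gas phase, geometries from B3LYP-D3(BJ)/def2-SVP throughout. This step's barrier is 17.1 kcal/mol at M06-2X/def2-TZVP and 18.2 kcal/mol at ωB97M-V/def2-TZVP: it moves by +1.1 kcal/mol. In its class, 212 steps computed alike, the same change comes to +1.0 kcal/mol in the median and to between +0.7 kcal/mol and +1.1 kcal/mol in eight of ten: this step lies at the upper edge of that span. A next step of this class computed alike: its barrier at M06-2X/def2-TZVP plus the class's median, give or take 0.3 kcal/mol, is what to expect at ωB97M-V/def2-TZVP: it held in eight of ten or more of these steps. This step's own sum, 18.1 kcal/mol, misses its barrier at ωB97M-V/def2-TZVP by 0.1 kcal/mol: within the allowance.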